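`CC(=O)[C@H]1[N:6](C)[CH2:8]1`

Let us start with the bonds, class. N6-H8 forms and C8-H8 breaks, and that is the whole list of changes in this step. Look at the starting molecule, `CC(=O)[C@H]1[N:6](C)[CH2:8]1`. You see a ring of three atoms: the nitrogen N6, which carries a methyl group, the methylene carbon C8, and a stereocentre that bears the acetyl group. H8 is one of the hydrogens on C8. Where does it go? To the neighbouring ring atom, N6.

Now read the product, `CC(=O)[C@H]1[NH+:6](C)[CH-:8]1`. N6 has four bonds there and is drawn with a positive formal charge. C8 keeps one hydrogen and is drawn with a negative formal charge. The ring of three atoms is still closed, the acetyl group is untouched, and the two opposite formal charges stand on atoms that are bonded to each other. The whole step is `CC(=O)[C@H]1[N:6](C)[CH2:8]1>>CC(=O)[C@H]1[NH+:6](C)[CH-:8]1`.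

What do you want to know about such a step? How high is the saddle point that H8 has to pass on its way between the two ring atoms? And how does the answer depend on the level at which you ask? Before any energy, the convention: the level is B3LYP-D3(BJ)/def2-SVP in the gas phase and the energies are given in electronic energy, unless something else is named; a barrier is counted from the minimum at the reactant end of the path. The saddle point and the minima on both sides were optimised there, and every other level is a single point on those structures.

Here are the barriers. The geometry's own level yields a barrier of 69.5 kcal/mol in electronic energy above the minimum at the reactant end of the path at B3LYP-D3(BJ)/def2-SVP in the gas phase. Leave the dispersion term out and you get a barrier of 69.9 kcal/mol in electronic energy above the minimum at the reactant end of the path at B3LYP/def2-SVP//B3LYP-D3(BJ)/def2-SVP in the gas phase. Next in line stands a barrier of 69.9 kcal/mol in electronic energy above the minimum at the reactant end of the path at M06-2X/def2-TZVP//B3LYP-D3(BJ)/def2-SVP in the gas phase. The fourth value is a barrier of 67.9 kcal/mol in electronic energy above the minimum at the reactant end of the path at ωB97M-V/def2-TZVP//B3LYP-D3(BJ)/def2-SVP in the gas phase.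

What about the energy of the product end of the path? The calculation finds a reaction energy of 52.7 kcal/mol in electronic energy between the minima at the two ends of the path at B3LYP-D3(BJ)/def2-SVP in the gas phase. Then comes a reaction energy of 53.4 kcal/mol in electronic energy between the minima at the two ends of the path at B3LYP/def2-SVP//B3LYP-D3(BJ)/def2-SVP in the gas phase. The third entry is a reaction energy of 51.0 kcal/mol in electronic energy between the minima at the two ends of the path at M06-2X/def2-TZVP//B3LYP-D3(BJ)/def2-SVP in the gas phase. The series closes with a reaction energy of 50.4 kcal/mol in electronic energy between the minima at the two ends of the path at ωB97M-V/def2-TZVP//B3LYP-D3(BJ)/def2-SVP in the gas phase.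

Now set each barrier against that of the geometry's own level, in the same order of levels. Going from B3LYP-D3(BJ)/def2-SVP to B3LYP/def2-SVP//B3LYP-D3(BJ)/def2-SVP, in electronic energy in the gas phase, moves the barrier, counted from the minimum at the reactant end of the path, by 0.4 kcal/mol, which counts as about the same. Going from B3LYP-D3(BJ)/def2-SVP to M06-2X/def2-TZVP//B3LYP-D3(BJ)/def2-SVP, in electronic energy in the gas phase, moves the barrier, counted from the minimum at the reactant end of the path, by 0.5 kcal/mol, which counts as about the same. Going from B3LYP-D3(BJ)/def2-SVP to ωB97M-V/def2-TZVP//B3LYP-D3(BJ)/def2-SVP, in electronic energy in the gas phase, lowers the barrier, counted from the minimum at the reactant end of the path, by 1.6 kcal/mol.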